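Two bonds have to be made in `c1csc([C:3]#[N+:4][O-:6])c1.C[C:1]#[C:7]Br>>C[c:1]1[c:3](-c2cccs2)[n:4][o:6][c:7]1Br`: C3-C1 and O6-C7 form, and no bond breaks. In the reactants, C3 carries the thiophene ring and is drawn with a triple bond to N4, which bears the formal positive charge. O6, bonded to N4, bears the formal negative charge. In the alkyne, C1 carries the methyl group, C7 carries the bromine, and C1-C7 is drawn as a triple bond. Joining C3 to C1 and O6 to C7 closes a ring of five atoms in the product, where N4 and O6 are neighbours. The step drawn here, read from left to right, is a 1,3-dipolar cycloaddition of a nitrile oxide to an alkyne.

The saddle point, where the reacting atoms form a ring of five atoms, and the minima on both sides were optimised at B3LYP-D3(BJ)/def2-SVP. Every other level here is a single point on those geometries. How high is the barrier at each level? How far does each value lie from that of the geometry's own level?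

For the energies that come now, unless something else is named, an energy here is an electronic energy at B3LYP-D3(BJ)/def2-SVP in the gas phase and a barrier is counted from the separated molecules. On this footing the step has a barrier of 13.2 kcal/mol at B3LYP-D3(BJ)/def2-SVP in the gas phase, in electronic energy, above the separated molecules. The single points begin with a barrier of 20.9 kcal/mol at B3LYP/def2-SVP//B3LYP-D3(BJ)/def2-SVP in the gas phase, in electronic energy, above the separated molecules. The next one yields a barrier of 18.9 kcal/mol at B3LYP/6-31G(d)//B3LYP-D3(BJ)/def2-SVP in the gas phase, in electronic energy, above the separated molecules. A change of method on that basis set brings a barrier of 17.0 kcal/mol at M06-2X/6-31G(d)//B3LYP-D3(BJ)/def2-SVP in the gas phase, in electronic energy, above the separated molecules. The remaining single point supplies a barrier of 13.9 kcal/mol at PBE0-D3(BJ)/def2-SVP//B3LYP-D3(BJ)/def2-SVP in the gas phase, in electronic energy, above the separated molecules.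

What separates the two sides of the reaction? The geometry's own level assigns the step a -80.4 kcal/mol reaction energy at B3LYP-D3(BJ)/def2-SVP in the gas phase, in electronic energy, between the separate, relaxed molecules of the two sides. The single points then give a -72.7 kcal/mol reaction energy at B3LYP/def2-SVP//B3LYP-D3(BJ)/def2-SVP in the gas phase, in electronic energy, between the separate, relaxed molecules of the two sides, followed by a -77.6 kcal/mol reaction energy at B3LYP/6-31G(d)//B3LYP-D3(BJ)/def2-SVP in the gas phase, in electronic energy, between the separate, relaxed molecules of the two sides. Next in the sequence stands a -88.5 kcal/mol reaction energy at M06-2X/6-31G(d)//B3LYP-D3(BJ)/def2-SVP in the gas phase, in electronic energy, between the separate, relaxed molecules of the two sides. The set closes with a -87.4 kcal/mol reaction energy at PBE0-D3(BJ)/def2-SVP//B3LYP-D3(BJ)/def2-SVP in the gas phase, in electronic energy, between the separate, relaxed molecules of the two sides.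

Now the shifts in the barrier. The geometry's own level includes a dispersion term, and at B3LYP-D3(BJ)/def2-SVP, in electronic energy, the D3(BJ) dispersion term lowers the barrier, counted from the separated molecules, by 7.7 kcal/mol. Among the single points, set against B3LYP-D3(BJ)/def2-SVP, B3LYP/6-31G(d)//B3LYP-D3(BJ)/def2-SVP raises the barrier, counted from the separated molecules, by 5.7 kcal/mol; both barriers are in electronic energy in the gas phase. For the next level in the sequence, set against B3LYP-D3(BJ)/def2-SVP, M06-2X/6-31G(d)//B3LYP-D3(BJ)/def2-SVP raises the barrier, counted from the separated molecules, by 3.8 kcal/mol; both barriers are in electronic energy in the gas phase. The final comparison concerns the remaining level: set against B3LYP-D3(BJ)/def2-SVP, PBE0-D3(BJ)/def2-SVP//B3LYP-D3(BJ)/def2-SVP moves the barrier, counted from the separated molecules, by 0.7 kcal/mol: the two values count as about the same; both barriers are in electronic energy in the gas phase.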